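The drawn structures define the case: `[OH:2][C@]12[C@](CC[C@H](O)C2)([C@@H]2C(CC2)=C[C@@H]1O)C.CN(c1cc[n+:7]([C:5](=O)C)cc1)C.C(C)([O-:8])=O>>[C@@H]1(O)C[C@]2([O:2][C:5](=O)C)[C@@H](O)C=C3[C@@H]([C@]2(CC1)C)CC3.[OH:8]C(=O)C.c1[n:7]ccc(N(C)C)c1`. On the left stand the substrate, the acetyl dimethylaminopyridinium and the acetate. The substrate carries three hydroxyl groups, and the one that reacts, O2-H2, sits on a ring carbon that bears no hydrogen. In the acetyl dimethylaminopyridinium, the acetyl carbon C5 is bonded to the ring nitrogen N7, which bears the formal positive charge. The acetate bears the formal negative charge on O8. On the right, O2 is part of an ester group with C5, O8 carries the former H2 in acetic acid, and N7 belongs to a neutral pyridine ring. The bonds O2-C5 and H2-O8 form, while C5-N7 and O2-H2 break.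

What happens here is an acyl transfer from an acyl pyridinium ion to an alcohol, with a carboxylate taking the proton.

The forecaster was given the structures, the changing bonds, the method and what was asked, but no number. The forecaster pictured one concerted event within a tight ion pair, with the acetate acting as a general base. The forecaster reasoned that charge attraction would strongly stabilise the ion pair in the gas phase, and that the transition state would have to begin redistributing that charge. The forecaster expected the oxygen nucleophile to be hindered, because O2 should sit on a fully substituted carbon. Against this, the forecaster judged the pyridinium to be a good leaving group from a tetrahedral carbon. The neutral products should lie close to the ion pair in energy. The forecaster concluded that the barrier would exceed that of an unhindered alcohol.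

For the geometry, the forecaster argued that a neutral alcohol would be a poor nucleophile, and that carbon-oxygen bond formation would need substantial proton removal. The forecaster thought the acetate would be a strong base in the gas phase, and that the proton should sit mostly on O8 at the transition state. The alkoxide-like O2 was thought to bond to C5 at a distance short of contact and longer than a finished bond.

Both geometries and energies rest on OrbMol v2, which is a neural network potential. The potential stands in for ωB97M-V with def2-TZVPD. A small network taught on like steps at the potential's target DFT level adjusted the electronic energies and left the geometries unchanged. Throughout, gas-phase electronic energy is meant, measured from the reactant-side minimum; at the reactant end the molecules lie together as a single complex.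

The height of the step is the question to settle here, and the calculation returns a barrier of 27.1 kcal/mol. The blind forecast of 14.0 kcal/mol for the barrier lay 13.1 kcal/mol too low. For the overall energy of the step, the result is an energy change of 2.1 kcal/mol between the path's two minima, with the products still together as one complex. The barrier counts from one arrangement and conformer of the partners, and a lower one may exist.

Now the geometry. For the bonds that break, the optimised structures give C5-N7 of length 1.45 Å at the path's reactant end and an O2-H2 distance of 0.99 Å at the start of the path. Those two bonds then show C5-N7 at 1.62 Å at the transition state and an O2-H2 distance of 1.52 Å in the transition state. Bond orders are Wiberg values, computed with GFN2-xTB. Alongside these lengths come a bond order of 0.69 for C5-N7 at the saddle and a bond order of 0.14 for O2-H2.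

The finished ester and acid show O2-C5 at 1.35 Å at the path's product end and an H2-O8 distance of 0.99 Å at the path's end. The forming carbon-oxygen bond shows a bond order of 0.60 for O2-C5 at the saddle and an O2-C5 distance of 1.68 Å in the transition state. The guess of 1.75 Å for O2-C5 was 0.07 Å too long. The transferred proton shows a bond order of 0.68 for H2-O8 and an H2-O8 distance of 1.04 Å at the saddle. The guess of 1.10 Å for H2-O8 lay 0.06 Å too long. Zero-point energy is missing from the electronic energies, while a hydrogen moves in this step. The drawing leaves out a hydrogen bond from a hydroxyl hydrogen that stays on its atom to an oxygen (two bonds from O8), present at all three points. A hydrogen bond that is not drawn joins the former H2 to a hydroxyl oxygen (three bonds from O2) at the end. At the end of this path the pyridine has left the carbon; a shallow tetrahedral adduct on the way is not ruled out at the reference level.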